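`C[N-:4][N+:7]#[C:5]C(F)(F)F.O=C(C(F)(F)F)[CH:2]=[CH2:3]>>C[N:4]1[N:7]=[C:5](C(F)(F)F)[CH2:3][C@@H:2]1C(=O)C(F)(F)F`

`C[N-:4][N+:7]#[C:5]C(F)(F)F.C[CH:2]=[CH2:3]>>C[N:4]1[N:7]=[C:5](C(F)(F)F)[CH2:3][C@@H:2]1C`

One class holds both reactions shown: taken from left to right as drawn, either one is a 1,3-dipolar cycloaddition of a nitrile imine to an alkene.

The one change between the two reactions stands on C2: the trifluoroacetyl member has a trifluoroacetyl group there, and the methyl member a methyl group. On the left-hand side of each reaction stand two separate molecules. One is the nitrile imine, shared by both members: N4 carries a methyl group and a formal negative charge, N7 a formal positive charge, and N7 is joined to C5 by a triple bond, with a trifluoromethyl group on C5. The other is the alkene, with a double bond between C2 and the methylene end C3; in the trifluoroacetyl member this molecule is a ketone, its carbonyl carbon bonded directly to C2 and bearing a trifluoromethyl group of its own, and in the methyl member it is propene. On the right-hand side of each reaction stands one molecule, a five-membered ring of N4, N7, C5, C3 and C2. Two bonds are new there: C5-C3 and N4-C2. The C3-C2 double bond drops to a single bond, C5-N7 is double where the left-hand side has it triple, and the formal charges on N4 and N7 are gone. The changed group sits on C2 on both sides, directly on an atom whose bonds change: on the left-hand side on a carbon of the double bond, on the right-hand side on the ring carbon bonded to N4 and C3.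

Only the level changes; the reaction energies stay electronic and in the gas phase; a difference of 1.0 kcal/mol or less is too close to call; above that, the lower reaction energy is the more negative or less positive one; at neither level is a structure relaxed again: reactants and products stand as optimised at B3LYP-D3(BJ)/def2-SVP; either member's reaction energy is a difference between the separate, relaxed molecules of the two sides: right-hand side less left-hand side.

At B3LYP-D3(BJ)/def2-SVP the reaction energy of the trifluoroacetyl member is -65.9 kcal/mol and that of the methyl member -71.5 kcal/mol: the methyl member is lower in reaction energy by 5.6 kcal/mol.

The trifluoroacetyl member has a reaction energy of -57.2 kcal/mol at B3LYP-D3(BJ)/def2-TZVP, the methyl member one of -64.0 kcal/mol; the difference comes to 6.8 kcal/mol, and the lower value belongs to the methyl member.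

On paper, the methyl member's reaction forwards and the trifluoroacetyl member's backwards add up to an exchange, whose energy is the methyl member's reaction energy less the trifluoroacetyl member's.

Between B3LYP-D3(BJ)/def2-SVP and B3LYP-D3(BJ)/def2-TZVP the shifts in reaction energy are +8.7 kcal/mol for the trifluoroacetyl member, +7.5 kcal/mol for the methyl member; the difference was -5.6 kcal/mol and becomes -6.8 kcal/mol: a change of 1.2 kcal/mol.

In this class, where 149 pairs of 178 reactions are counted, one reaction energy shifts by 6.9 kcal/mol and a pair's difference by 0.4 kcal/mol (median sizes); in eight pairs out of ten the difference changes by 1.1 kcal/mol at most; ranking is possible at B3LYP-D3(BJ)/def2-SVP for 101 pairs: at B3LYP-D3(BJ)/def2-TZVP the ranking comes out the same in 89, opposite in 1, too close to call in 11; that count includes this pair.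

In the case of one more pair from this class, the difference at B3LYP-D3(BJ)/def2-SVP is kept as the estimate at B3LYP-D3(BJ)/def2-TZVP, with 1.1 kcal/mol either way covering eight cases out of ten; of the 101 ranked pairs the ranking survives in 89; single reaction energies are shifted at least twice as much, 6.9 kcal/mol against 0.4 kcal/mol in the median; the counts compare one setting with the other and give no verdict on either level.

Carried over unchanged, this pair's difference would be off by 1.2 kcal/mol, outside the 1.1 kcal/mol allowed; at B3LYP-D3(BJ)/def2-SVP as at B3LYP-D3(BJ)/def2-TZVP, the lower reaction energy belongs to the methyl member.

How often such an estimate holds was counted on some computed cases of the class; for further cases it may hold less often.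

On the same geometries the more reliable ωB97M-V/def2-TZVP gives reaction energies of -69.8 kcal/mol for the trifluoroacetyl member and -75.7 kcal/mol for the methyl member.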